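Both sides of this step carry the same six-membered quinone ring, with its pair of ketone groups and its pair of amino substituents. One of those nitrogens bears a free allyl group, and its terminal alkene stays untouched throughout. The step to be discussed is this: `[CoH:4]<-1(<-[CH2:2]=[CH:3]1CNC1=CC(C(NCC=C)=CC1=O)=O)(<-[P:5](c1ccccc1)(c1ccccc1)c1ccccc1)(<-[C-]#[O+])<-[C-:1]#[O+]>>[Co:4](<-[C-:1]#[O+])([C@H:3]([CH3:2])CNC1C(C=C(C(C=1)=O)NCC=C)=O)(<-[P:5](c1ccccc1)(c1ccccc1)c1ccccc1)<-[C-]#[O+]`. The step is a hydride shift from cobalt to the end carbon of a bound alkene. In the starting complex Co4 holds triphenylphosphine and two carbon monoxide ligands. Cobalt also holds H4 as a hydride, and it holds the alkene C2-C3, the end of the other allyl arm, side-on. The moving atom is H4, and its new partner C2 becomes the carbon of a methyl group. On the product side, C3 is a stereocentre bonded to Co4, and it carries that methyl group and the methylene group leading to the nitrogen attached to the ring. The label C1 marks one carbonyl ligand, which can be followed as a spectator on the metal. The source of energies and coordinates is a neural network potential named OrbMol v2; OrbMol v2 was fitted to ωB97M-V/def2-TZVPD, and a small network trained at that level on similar steps corrected geometries and energies alike.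

A good answer now turns to what the drawing leaves open. Must the alkene turn on the metal before the hydrogen can move? At the start the alkene is already lined up with the bond from Co4 to H4. Where does the phosphorus stand on the metal relative to the hydride? On Co4, P5 starts opposite H4, and at the end it still stands opposite H4. Does the alkyl product lose all contact between the metal and its new methyl group? At the end H4 and C2 are held by Co4 in an agostic contact, which the drawing does not show. Which spin state applies? All three points were treated with paired spins, as a singlet.

The geometry along the path comes next, beginning with the atoms in motion. C2-H4 forms while Co4-H4 and Co4-C2 turn into an agostic contact. Co4-H4 passes from 1.47 Å in the starting form to 1.48 Å at the top of the barrier and to 1.64 Å in the final form. C2-H4 is 1.65 Å at the top of the barrier and 1.21 Å in the final form. At the top of the barrier Co4-C2 is 2.11 Å; it is 2.18 Å in the starting form and 2.14 Å in the final form. At the top of the barrier the angle Co4-H4-C2 comes to 84°. The carbon framework of the former alkene follows. At the top of the barrier C3-C2 comes to 1.40 Å; it is 1.36 Å in the starting form and 1.47 Å in the final form. Co4-C3 runs from 2.10 Å at the top of the barrier to 1.98 Å in the final form. The spectator ligands complete the picture. Co4-C1 goes from 1.76 Å in the starting form to 1.79 Å at the top of the barrier and to 1.82 Å in the final form. At the top of the barrier Co4-P5 measures 2.19 Å; it is 2.21 Å in the starting form and 2.15 Å in the final form.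

The energies finish the account. The zero is the first minimum, with gas-phase electronic energy. The forward step requires a climb of 2.2 kcal/mol to the saddle point. The barrier is that of one starting conformer. The profile also gives 5.3 kcal/mol for the reverse step. The end lies 3.1 kcal/mol below the start. In one direction, forward or back, the barrier lies near the method's error. Is a correction for the moving hydrogen included? Electronic energies contain no zero-point energy, while a hydrogen moves in this step. Were other arrangements around the metal examined? Forms with the ligands rearranged were not computed. Was the free allyl group tested in place of the bound one? No other reactive group of the molecule was examined. Only this step of the cycle was calculated. The calculation did not choose which carbon ends on cobalt; the drawing set it.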